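`N[c:8]1[n:7]o[c:6](N)[cH:3]1`

The smallest ring that the new bond closes has three atoms: C6, N7 and the oxygen that already joins them. That is what a bench chemist sees on drawing the starting material next to the product.

The starting material is `N[c:8]1[cH:3][c:6](N)o[n:7]1`, a five-membered ring with an amino group on C8 and another on C6. With labels it is `N[c:8]1[n:7]o[c:6](N)[cH:3]1`. Going round the ring, C8 is bonded to N7, N7 to the ring oxygen, the oxygen to C6, C6 to C3, and C3 back to C8. C3 carries the only ring hydrogen.

The product is `N[C:8]1=[CH:3][C:6]2(N)O[N:7]12`. Here C6-N7 forms, a new bond drawn straight across the old ring. This splits the five-membered ring into two fused rings that share the new bond. One is the three-membered ring of C6, N7 and oxygen. The other is a four-membered ring of C8, C3, C6 and N7. No bond is broken as drawn. In the product C6 holds four single bonds: to its amino group, to oxygen, to C3 and to N7. The one double bond left in the drawing lies between C8 and C3.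

That leaves several questions for the calculation. How long is C6-N7 at each end of the stretch in which the bonds change? Where on that stretch does the transition state lie? How high is the barrier? Does the change go through in one stage?

Two conventions come in here. On bonding, the bond orders are of Wiberg's kind, in the IAO basis. On energy, what follows is electronic energy at B3LYP-D3(BJ)/def2-SVP in the gas phase wherever nothing else is named, with each barrier counted from the minimum at the reactant end of the path.

Start near the reactant end and look across the ring from C6 to N7. The calculation gives the following state of the molecule: 10% into the stretch of the path in which the bonds change, the electronic energy at B3LYP-D3(BJ)/def2-SVP in the gas phase stands at 69.8 kcal/mol above the minimum at the reactant end of the path; C6-N7 is 1.94 Å long (bond order 0.19).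

Next to look for is the top of the path. According to the calculation, the transition state lies at 45% of the stretch of the path in which the bonds change, and judged by how far the bond changes have come, the transition state is central. For the new bond itself, C6-N7 reaches half of its change at 46% of the stretch of the path in which the bonds change.

How high is that top? The calculation gives a 73.9 kcal/mol barrier in electronic energy above the minimum at the reactant end of the path at B3LYP-D3(BJ)/def2-SVP in the gas phase. With the energy taken again on the same geometries, it gives a 71.0 kcal/mol barrier in electronic energy above the minimum at the reactant end of the path at ωB97M-V/def2-TZVP//B3LYP-D3(BJ)/def2-SVP in the gas phase.

As for the number of stages, the calculation finds that the path has a single stage.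

What remains is the product end, where the thing to look at is again the distance from C6 to N7 in the three-membered ring. There the calculation finds that 99% into the stretch of the path in which the bonds change, the electronic energy at B3LYP-D3(BJ)/def2-SVP in the gas phase stands at 69.3 kcal/mol above the minimum at the reactant end of the path; C6-N7 is 1.52 Å long (bond order 0.80).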